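In `CC[C:5](C)=[N+:4]=[N-:9].C1COC([C:7]#[CH:1])O1>>CC[C@@:5]1(C)[N:4]=[N:9][C:7](C2OCCO2)=[CH:1]1`, the bonds that have to be made are C5-C1 and N9-C7. C5 is the carbon of the diazo group and bears a methyl and an ethyl group. C1 is the alkyne carbon that carries hydrogen, and C7 is the alkyne carbon that carries the ring with two oxygens. C5-N4 drops to a single bond. C1-C7 is drawn as a triple bond on the left and as a double bond on the right. As drawn, the new ring holds five atoms: C5, N4, N9, C7 and C1. The step drawn here, read from left to right, is a 1,3-dipolar cycloaddition of a diazo compound to an alkyne.

With the bonds named, the open matters are energetic. How high is the climb to the saddle point of this step? Is that height one number, or does it depend on the kind of energy quoted? Where does each kind place it? And where does the path end, relative to its start?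

What follows is electronic energy at ωB97M-V/def2-TZVP on geometries from B3LYP-D3(BJ)/def2-SVP in the gas phase, with each barrier counted from the complex of the two partners, wherever nothing else is named. On that footing, the step has a barrier that comes to 14.9 kcal/mol in electronic energy above the complex of the two partners at ωB97M-V/def2-TZVP//B3LYP-D3(BJ)/def2-SVP in the gas phase. This bare electronic figure is the point of departure for everything that comes next, and every value below belongs to the same saddle point and the same complex.

Zero-point energy is the vibrational energy that a molecule keeps in its lowest vibrational state. With this term included, the step has a barrier that comes to 15.0 kcal/mol in electronic energy with zero-point energy above the complex of the two partners at ωB97M-V/def2-TZVP//B3LYP-D3(BJ)/def2-SVP in the gas phase. Going from electronic energy to electronic energy with zero-point energy at B3LYP-D3(BJ)/def2-SVP in the gas phase moves the barrier, counted from the complex of the two partners, by 0.1 kcal/mol: the two values count as about the same.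

Enthalpy is the next kind of energy to consider. Enthalpy gives the step a barrier that comes to 13.9 kcal/mol in enthalpy above the complex of the two partners at ωB97M-V/def2-TZVP//B3LYP-D3(BJ)/def2-SVP in the gas phase. Going from electronic energy to enthalpy at B3LYP-D3(BJ)/def2-SVP in the gas phase moves the barrier, counted from the complex of the two partners, by 1.0 kcal/mol: the two values count as about the same.

Free energy comes next, and with it two further choices enter: the treatment of the low modes and the standard state. In the harmonic treatment, the step has a barrier that comes to 18.2 kcal/mol in free energy (harmonic, 1 atm) above the complex of the two partners at ωB97M-V/def2-TZVP//B3LYP-D3(BJ)/def2-SVP in the gas phase. Going from electronic energy to free energy (harmonic, 1 atm) at B3LYP-D3(BJ)/def2-SVP in the gas phase raises the barrier, counted from the complex of the two partners, by 3.3 kcal/mol. The other standard state in that treatment gives a barrier that comes to 18.2 kcal/mol in free energy (harmonic, 1 M) above the complex of the two partners at ωB97M-V/def2-TZVP//B3LYP-D3(BJ)/def2-SVP in the gas phase. Going from electronic energy to free energy (harmonic, 1 M) at B3LYP-D3(BJ)/def2-SVP in the gas phase raises the barrier, counted from the complex of the two partners, by 3.3 kcal/mol.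

What of the low modes? With the low modes treated after Grimme, the step has a barrier that comes to 16.8 kcal/mol in free energy (low modes after Grimme, 1 atm) above the complex of the two partners at ωB97M-V/def2-TZVP//B3LYP-D3(BJ)/def2-SVP in the gas phase. Going from electronic energy to free energy (low modes after Grimme, 1 atm) at B3LYP-D3(BJ)/def2-SVP in the gas phase raises the barrier, counted from the complex of the two partners, by 1.9 kcal/mol. The other standard state in this treatment gives a barrier that comes to 16.8 kcal/mol in free energy (low modes after Grimme, 1 M) above the complex of the two partners at ωB97M-V/def2-TZVP//B3LYP-D3(BJ)/def2-SVP in the gas phase. Going from electronic energy to free energy (low modes after Grimme, 1 M) at B3LYP-D3(BJ)/def2-SVP in the gas phase raises the barrier, counted from the complex of the two partners, by 1.9 kcal/mol.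

Where the path ends is the remaining question. The step shows a -52.0 kcal/mol reaction energy in electronic energy between the minima at the two ends of the path at B3LYP-D3(BJ)/def2-SVP in the gas phase. The path closes with a -57.5 kcal/mol reaction energy in electronic energy between the minima at the two ends of the path at ωB97M-V/def2-TZVP//B3LYP-D3(BJ)/def2-SVP in the gas phase.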